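`[N-:5]=[N+:4]=[O:6].CCC/[CH:2]=[CH:1]/C>>CCC[C@@H:2]1[N:5]=[N:4][O:6][C@H:1]1C`

`[N-:5]=[N+:4]=[O:6].C/[CH:1]=[CH:2]/CC#N>>C[C@@H:1]1[O:6][N:4]=[N:5][C@H:2]1CC#N`

The two reactions drawn here belong to one class: read from left to right, each is a 1,3-dipolar cycloaddition of nitrous oxide to an alkene.

The single change between the two structures is one group on the alkene: the propyl member carries a propyl chain, and the cyanomethyl member carries a cyanomethyl group, a methylene bearing a cyano group. Everything else in the drawings is the same. One partner is nitrous oxide, a chain of three atoms, N5, N4 and O6, with N4 in the middle. The other is an open-chain alkene whose double bond runs between C1 and C2, and C1 carries a methyl group. In both members two bonds form, O6-C1 and N5-C2, and none breaks. C1-C2 drops to a single bond, and O6-N4 drops to a single bond as well. The changed group stands on C2, an atom that takes on one of the new bonds. Each product is a five-membered ring of C1, C2, N5, N4 and O6, with a double bond between the two nitrogens.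

Both kinds of energy rest on the geometries computed at B3LYP-D3(BJ)/def2-SVP, and the harmonic frequencies are computed there too; both members' barriers are counted from the separated molecules; no lower barrier is named where the two lie within 1.0 kcal/mol; all barriers here come from one level, B3LYP-D3(BJ)/def2-SVP, in the gas phase; a free energy here means 298.15 K and an ideal gas at 1 atm for every molecule; two freely moving molecules have become one body at the saddle point, which trades translation and rotation for vibration, and the free energy counts this trade where the electronic energy does not.

The propyl member's barrier stands at 22.7 kcal/mol and the cyanomethyl member's at 23.8 kcal/mol in electronic energy, a gap of 1.1 kcal/mol with the propyl member as the lower.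

In free energy, the propyl member has a barrier of 34.9 kcal/mol and the cyanomethyl member one of 35.6 kcal/mol; with 0.7 kcal/mol between the two, the barriers are too close to call.

The barriers move by +12.2 kcal/mol for the propyl member and by +11.8 kcal/mol for the cyanomethyl member between electronic energy and free energy; the gap between the two, counted as the cyanomethyl member's barrier less the propyl member's, changes from +1.1 kcal/mol to +0.7 kcal/mol, by 0.4 kcal/mol.

Across 245 counted pairs of 216 reactions in this class, by size, the median move is 12.1 kcal/mol for a barrier and 0.3 kcal/mol for a gap, and eight gaps of ten move by 0.6 kcal/mol or less; taken over the 136 pairs whose gap is called in electronic energy: the same order in free energy in 116, the other order in none, too close to call in 20; this pair is one of those counted.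

Where a further pair of the class comes in, carry the gap over from electronic energy to free energy unchanged and allow 0.6 kcal/mol, which covers eight cases of ten; a barrier by itself moves by 12.1 kcal/mol in the median, at least twice as far as a gap (0.3 kcal/mol); these numbers are on the change of the kind of energy alone, not on how true the harmonic treatment is.

With 0.4 kcal/mol, the move of this pair's gap lies within the allowance of 0.6 kcal/mol; the order of the two is called in electronic energy and too close to call in free energy.

How often such an estimate holds was counted on some computed cases of the class; for further cases it may hold less often.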